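`[H]/N=[C:9]1\[NH:8][C:7](=O)[N:6]1N`

Two bonds have to break for this step to happen: N6-C7 breaks and N8-C9 breaks. Both lie in the ring of the reactant `[H]/N=C1\NC(=O)N1N`, whose labelled form is `[H]/N=[C:9]1\[NH:8][C:7](=O)[N:6]1N`. That ring is made of N6, C7, N8 and C9; C7 carries the carbonyl oxygen, C9 carries the exocyclic imine nitrogen, and N6 carries an amino group. Cutting the two opposite ring bonds leaves two fragments, `N=[C:9]=[N:6]N` and `[NH:8]=[C:7]=O`. The remaining two ring bonds stay within the fragments: N8-C7 rises to a double bond in the fragment that keeps the oxygen, and N6-C9 rises to a double bond in the fragment that keeps the amino group. At the saddle point the reacting atoms form a ring of four atoms.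

The saddle point and the minima on both sides of it were optimised at B3LYP-D3(BJ)/def2-SVP; the other levels considered are single points on those geometries. Two questions are open. How high is the climb to the saddle point at each level? How does the number move when the level is changed while the geometries are kept?

Before any energy is quoted, the convention needs stating: the level is B3LYP-D3(BJ)/def2-SVP in the gas phase and the energies are given in electronic energy, unless something else is named; a barrier is counted from the minimum at the reactant end of the path.

For the climb itself, the calculation gives a barrier in electronic energy above the minimum at the reactant end of the path at B3LYP-D3(BJ)/def2-SVP in the gas phase that comes to 35.4 kcal/mol. On turning to the next level the calculation gives a barrier in electronic energy above the minimum at the reactant end of the path at B3LYP/def2-SVP//B3LYP-D3(BJ)/def2-SVP in the gas phase that comes to 35.9 kcal/mol. The third level yields a barrier in electronic energy above the minimum at the reactant end of the path at M06-2X/def2-TZVP//B3LYP-D3(BJ)/def2-SVP in the gas phase that comes to 37.4 kcal/mol. The fourth yields a barrier in electronic energy above the minimum at the reactant end of the path at ωB97M-V/def2-TZVP//B3LYP-D3(BJ)/def2-SVP in the gas phase that comes to 37.9 kcal/mol.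

The energy difference between the two ends of the path is a separate matter. Here the calculation gives a reaction energy in electronic energy between the minima at the two ends of the path at B3LYP-D3(BJ)/def2-SVP in the gas phase that comes to 13.6 kcal/mol. The next level gives a reaction energy in electronic energy between the minima at the two ends of the path at B3LYP/def2-SVP//B3LYP-D3(BJ)/def2-SVP in the gas phase that comes to 12.5 kcal/mol. Then comes a reaction energy in electronic energy between the minima at the two ends of the path at M06-2X/def2-TZVP//B3LYP-D3(BJ)/def2-SVP in the gas phase that comes to 12.6 kcal/mol. The series closes with a reaction energy in electronic energy between the minima at the two ends of the path at ωB97M-V/def2-TZVP//B3LYP-D3(BJ)/def2-SVP in the gas phase that comes to 14.9 kcal/mol.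

What remains are the shifts of the barrier, taken in the same order of levels. According to the calculation, set against B3LYP-D3(BJ)/def2-SVP, B3LYP/def2-SVP//B3LYP-D3(BJ)/def2-SVP moves the barrier, counted from the minimum at the reactant end of the path, by 0.4 kcal/mol, which counts as about the same, both in electronic energy in the gas phase. Set against B3LYP-D3(BJ)/def2-SVP, M06-2X/def2-TZVP//B3LYP-D3(BJ)/def2-SVP raises the barrier, counted from the minimum at the reactant end of the path, by 1.9 kcal/mol, both in electronic energy in the gas phase. Set against B3LYP-D3(BJ)/def2-SVP, ωB97M-V/def2-TZVP//B3LYP-D3(BJ)/def2-SVP raises the barrier, counted from the minimum at the reactant end of the path, by 2.4 kcal/mol, both in electronic energy in the gas phase.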